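Every bond and every attached group stays the same on both sides of this step, and only the folding of one ring differs: `N1([C@@H](CCc2ccccc21)CO[C:5]([N:1]1[CH2:7][CH2:6][CH:9]([CH2:4][CH2:2]1)[N:3](C)C)=[O:8])S(c1ccc(cc1)Cl)(=O)=O`. The motion is a piperidine ring passing out of its chair. The ring runs C4-C2-N1-C7-C6-C9, and the bond C9-C4 completes it. The neural network potential OrbMol v2 yielded both energies and geometries. At C9 the ring carries a dimethylamino group through N3, and at the opposite corner N1 carries C5, the carbonyl carbon of a carbamate with its oxygen O8. Beyond the other carbamate oxygen, a methylene leads to a fused ring system bearing a chlorophenyl sulfonyl group on its nitrogen. Which way does N3 point in the chair, what form does the ring reach, what happens at N1 along the way, and how does the carbamate sit about N1-C5? The chair is the one in which N3 on C9 is equatorial. From the chair the ring goes over to a boat-like form. The angle sum at N1 moves from about 360° through 359° at the saddle to about 360°. At the transition state the tilt about N1-C5, counted from flat, comes to about 0°. The potential stands in for ωB97M-V in def2-TZVPD. The energies follow the same three points along the path. Counting starts at the first minimum, in gas-phase electronic energy. The forward step passes over a 7.4 kcal/mol barrier. The path started from one starting conformer. The end lies 4.2 kcal/mol above the start, and the profile also carries 3.2 kcal/mol for the reverse step. The opposite chair lies beyond this step and was left out.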